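Bonds to account for in `C[N+:8](C)([C@H:3](c1cc(F)cc(F)c1)[CH:1]=[CH2:4])[O-:2]>>C[N:8](C)[O:2][CH2:4]/[CH:1]=[CH:3]/c1cc(F)cc(F)c1`: C4-O2 forms and C3-N8 breaks. As drawn, from left to right, this step is a [2,3]-Meisenheimer rearrangement of an allylic amine oxide.

The reactant is neutral overall but carries two formal charges: plus on N8, minus on O2. N8 has four bonds, to two methyl groups, to O2 and to C3, and O2 is bonded to N8 alone. C3 is a stereocentre, and its four substituents are N8, one hydrogen, the vinyl carbon C1 and a phenyl ring with two fluorines, each meta to C3. C1 bears one hydrogen and is double-bonded to C4, a terminal methylene end with two hydrogens. Written as a chain, the reacting atoms run O2, N8, C3, C1, C4, with the oxygen at one end and the methylene carbon at the other. The new bond C4-O2 joins those two ends, and C3-N8 is the second link along the chain from O2.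

In the product, C4-C1 drops to a single bond and C1-C3 rises to a double bond, drawn trans. N8 is now a neutral amine nitrogen, and the formal charges on N8 and O2 are gone. C4 is a methylene carbon bearing O2 and C1. C3, now an alkene carbon, bears the difluorophenyl ring, one hydrogen and C1.

Geometries from B3LYP-D3(BJ)/def2-SVP; on them electronic energies in the gas phase, barriers from the reactant at its lowest located minimum. Between B3LYP-D3(BJ)/def2-SVP and B3LYP-D3(BJ)/def2-TZVP this step's barrier moves by +0.6 kcal/mol: from 6.1 kcal/mol to 6.7 kcal/mol. Over 33 steps of the class, computed alike, that change has a median of +2.4 kcal/mol; its middle eight tenths run from +1.1 kcal/mol to +3.2 kcal/mol: this step lies under the lower end of that span. The barrier at B3LYP-D3(BJ)/def2-TZVP of a next step computed alike is estimated by its barrier at B3LYP-D3(BJ)/def2-SVP with the class's median added, give or take 1.3 kcal/mol: in the class itself that held for eight of ten or more of the steps. With nothing added this step's barriers at B3LYP-D3(BJ)/def2-SVP and at B3LYP-D3(BJ)/def2-TZVP lie 0.6 kcal/mol apart; once the median is added the distance is 1.8 kcal/mol (the sum: 8.5 kcal/mol): outside the allowance; for this one step adding the median widens the miss. This step is one of the 33 steps counted. On the same geometries the more reliable ωB97M-V/def2-TZVP gives this step a barrier of 14.4 kcal/mol.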